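Look first at what the two structures show as drawn. The hydroxy member is `C=[C:1](/[C:6](C)=[N:4]/O)[CH3:9]`, the hydrogen member `[H]/[N:4]=[C:6](\C)[C:1](=C)[CH3:9]`. In both, the methyl carbon C9 sits on C1, C1 is bonded to C6, and C6 carries a double bond to N4. Where is the one change? On N4 itself, the atom that receives a new bond: one member has a hydroxy group there, the other a hydrogen.

What must happen between reactant and product? C9-N4 forms and C9-C1 breaks. C6-C1 rises to a double bond, and C6-N4 drops to a single bond. For the hydroxy member the whole step is `C=[C:1](/[C:6](C)=[N:4]/O)[CH3:9]>>C=[C:1]=[C:6](C)[N:4](O)[CH3:9]`. At the saddle point the reacting atoms C9, C1, C6 and N4 form a ring of four atoms.

What would you say from the structures alone? The forecaster reasoned that N4 must offer its lone pair to the arriving methyl group. It reasoned that a hydroxy group on N4 would pull electron density away and make that lone pair less available, so the saddle point of the hydroxy member should sit higher. The forecaster thought that the oxygen lone pairs would also stabilise the hydroxy reactant by conjugation with the carbon-nitrogen double bond, and that the product would not share this. It also expected the hydroxy group to add a small penalty around N4 at the saddle point. The forecaster expected the hydrogen member to have the lower barrier, by a gap it would not call large.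

A word on conventions: unless something else is named, an energy here is an electronic energy at B3LYP-D3/TZVP in the gas phase, and a barrier is counted from the reactant as the data set optimised it on its own. The energies are the RGD1 data set's own, at B3LYP-D3/TZVP; the set assigned each saddle point to its reaction with a trained classifier and reports no path followed from any of them at a DFT level; bond orders and charges are ours, at B3LYP-D3(BJ)/def2-SVP on the data set's geometries. Which member, then: the blind forecast that the hydrogen member would have the lower barrier does not hold: the barrier in electronic energy at B3LYP-D3/TZVP in the gas phase (above the reactant as the data set optimised it on its own) for the hydroxy member, 97.7 kcal/mol, is lower than that for the hydrogen member, 99.4 kcal/mol. On the size of the difference, the blind forecast of 3.0 kcal/mol for the gap by which the hydrogen member would lie below the other, both barriers taken in electronic energy at B3LYP-D3/TZVP in the gas phase (above the reactant as the data set optimised it on its own), came out 4.7 kcal/mol too large. Put from one member to the other, the barrier in electronic energy at B3LYP-D3/TZVP in the gas phase (above the reactant as the data set optimised it on its own) of the hydroxy member lies 1.7 kcal/mol below that of the hydrogen member.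

Now set the two saddle points side by side. The group that differs stands on N4. The bond to ask about is C9-N4, and with it C9-C1. The optimised saddle point has C9-N4 at 2.07 Å and C9-C1 at 2.31 Å at the transition state of the hydroxy member. Its counterpart has C9-N4 at 2.07 Å and C9-C1 at 2.34 Å at the transition state of the hydrogen member. How far have the bonds changed there? Note that by bond order is meant the Wiberg bond order in the IAO basis, at B3LYP-D3(BJ)/def2-SVP on the data set's geometries. On that measure, the two members are about the same in the C9-N4 distance, the mean share of their change in bond order that the two forming and breaking bonds have made and the synchronicity, all at the transition state, and the transition state is central in both members.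

What about the product side? Here you find that the reaction energy in electronic energy at B3LYP-D3/TZVP in the gas phase (between the molecules of the two sides, each as the data set optimised it on its own) for the hydroxy member, 33.0 kcal/mol, is higher than that for the hydrogen member, 24.4 kcal/mol.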